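`C[C:3]1=[CH:6]C[CH:5]=[CH:7]1.C[CH:8]=[O:4]>>C[C:3]1=[CH:7][C@@H:5]2C[C@H:6]1[O:4][C@@H:8]2C`

`Cl[C:3]1=[CH:6]C[CH:5]=[CH:7]1.C[CH:8]=[O:4]>>C[C@H:8]1[C@@H:5]2C[C@@H:6]([C:3](Cl)=[CH:7]2)[O:4]1`

As drawn, from left to right, either reaction is a hetero-Diels-Alder reaction of a diene with a heterodienophile.

Same in both: one partner is acetaldehyde, with its C8-O4 double bond and a methyl group on C8. The other is a cyclopentadiene whose diene runs C6, C3, C7, C5, with a methylene carbon between C5 and C6 closing the five-membered ring. Two bonds form in each reaction: C5-C8 and C6-O4. No bond breaks outright. C8-O4 drops to a single bond, C3-C6 and C5-C7 each drop to a single bond, and C7-C3 rises to a double bond. The one change: the methyl member carries a methyl group on C3, the chloro member a chlorine atom there. C3 gains no new bond itself; it sits next to C6, which takes O4. Each product is a bridged bicycle with C5 and C6 as bridgeheads, linked by the methylene carbon, by C8 and O4, and by C7 and C3. The changed group stays on C3.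

Which barrier is the lower is said only for gaps over 1.0 kcal/mol; the numbers compared are barriers at B3LYP-D3(BJ)/def2-SVP in the gas phase; either member's barrier starts from the separated molecules; each structure is optimised at B3LYP-D3(BJ)/def2-SVP, and the harmonic frequencies are computed on it at the same level; the free energies are for 298.15 K, each molecule taken as an ideal gas at 1 atm; at the saddle point the two molecules move as one: of two molecules' translation and rotation only one molecule's is left, and the free energy counts that loss where the electronic energy does not. The methyl member's barrier stands at 18.1 kcal/mol and the chloro member's at 19.1 kcal/mol in electronic energy: the two lie 1.0 kcal/mol apart, too close to call. For the methyl member the barrier in free energy is 33.5 kcal/mol, for the chloro member it is 34.7 kcal/mol: the two lie 1.2 kcal/mol apart, and the methyl member has the lower barrier. Between electronic energy and free energy the two barriers move by +15.4 kcal/mol (the methyl member) and +15.6 kcal/mol (the chloro member): the gap (the chloro member's barrier less the methyl member's) goes from +1.0 kcal/mol to +1.2 kcal/mol and so moves by 0.2 kcal/mol. For the 509 pairs counted in this class, which 516 reactions make up, the median size of a barrier's move is 15.2 kcal/mol, that of a gap's move 0.4 kcal/mol; 0.7 kcal/mol or less is the move of eight gaps in ten; the order that is called in electronic energy, in 357 pairs, stands in free energy in 325, is turned round in none and is too close to call in 32; this pair is one of those counted. Where a further pair of the class comes in, the gap in electronic energy stands for the gap in free energy, give or take 0.7 kcal/mol in eight cases of ten; a barrier by itself moves by 15.2 kcal/mol in the median, at least twice as far as a gap (0.4 kcal/mol); these numbers leave aside how near the harmonic treatment comes to the truth. For this pair the gap's move is 0.2 kcal/mol: within the 0.7 kcal/mol that covers eight cases of ten; in electronic energy the two are too close to call; in free energy the methyl member has the lower barrier.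

How often such an estimate holds was counted on some computed cases of the class; for further cases it may hold less often.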